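`[CuH:3]<-1<-2(<-[P:1](CC[P]2(C(C)C)C(C)C)(C(C)C)C(C)C)<-[CH2:4]=[CH:5]1c1nc(C2=CCCNC2)on1`

You asked what happens to the vinyl group in this copper complex. That vinyl group is the organic partner, and it is held side-on to Cu3 through C4 and C5. C4 is its end carbon, with two hydrogens of its own. C5 carries one hydrogen and a heteroaromatic ring, and that ring in turn bears a partly saturated ring with a nitrogen in it. Let us look at the whole step first: `[CuH:3]<-1<-2(<-[P:1](CC[P]2(C(C)C)C(C)C)(C(C)C)C(C)C)<-[CH2:4]=[CH:5]1c1nc(C2=CCCNC2)on1>>[Cu:3]<-1(<-[P](C(C)C)(CC[P:1]1(C(C)C)C(C)C)C(C)C)[C@@H:5](c1nc(on1)C1=CCCNC1)[CH3:4]`

The step is the shift of a hydride from copper to the end carbon of a bound alkene.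

Now read the metal. At the start Cu3 carries bis(diisopropylphosphino)ethane. Its phosphorus atoms, one of them labelled P1, close a ring with the copper. H3 sits on Cu3 as well, and the alkene completes the set around the metal.

The atoms that move are H3, Cu3, C4 and C5. As drawn, C4-H3 forms, and Cu3-H3 and Cu3-C4 break. C5 stays attached to Cu3, and in the end drawing that link is a single bond, with C4 now a methyl group and C5 marked as a stereocentre.

The drawing leaves some questions open. Which carbon receives H3, and who decided that? The drawing fixed the direction of addition, the calculation did not choose it, and the direction with Cu3 on C4 is not part of this account. Did any other part of the molecule get a turn? No other reactive group of the molecule was tested. What about the spin state? All three points were treated as singlets.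

Both geometries and energies are those of a neural network potential named OrbMol v2; OrbMol v2 approximates ωB97M-V/def2-TZVPD, and a small network taught at that level on similar steps corrected both geometries and energies.

Now the shape, following H3 first. Cu3-H3 goes from 1.58 Å at the start to 1.59 Å at the saddle, and C4-H3 goes from 1.74 Å in the transition state to 1.09 Å at the end. Next, watch the copper and C4. At the start Cu3-C4 is 2.10 Å, at the transition state 2.08 Å, at the end 2.99 Å. The two alkene carbons tell their part too. At the saddle point C5-C4 measures 1.42 Å; it is 1.37 Å at the start and 1.53 Å at the end. Two last distances concern the copper. At the end Cu3-C5 measures 2.02 Å, and Cu3-P1 is 2.30 Å at the saddle point and 2.33 Å at the end.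

The zero is the starting form, in gas-phase electronic energy.

The step crosses a 3.3 kcal/mol barrier.

The barrier rests on a single starting conformer.

The end lies 21.5 kcal/mol below the start. That end form then faces a return barrier of 24.8 kcal/mol. Keep one thing in mind as you read these figures: electronic energies contain no zero-point energy, while a hydrogen moves in this step.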